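In `C[C:5](C#N)=[N+:9]=[N-:2].C[C:4](C)=[S:8]>>C[C@@:5]1(C#N)[N:9]=[N:2][C:4](C)(C)[S:8]1`, C5 carries a methyl group and a cyano group and is doubly bonded to N9, which bears a formal positive charge; N2 at the end of that chain bears a formal negative charge. On the other molecule, C4 carries two methyl groups and is doubly bonded to S8, and no other group stands next to the sulfur. C5-S8 and N2-C4 are the two new bonds. The ring they close runs through C5, N9, N2, C4 and S8, five atoms in all. In the product, C5-N9 drops to a single bond, and S8-C4 drops to a single bond. C5 keeps its methyl and cyano groups, and C4 keeps both of its methyl groups. The step drawn here, read from left to right, is a 1,3-dipolar cycloaddition of a diazo compound to a thiocarbonyl group.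

How high is the barrier of this step, and what does that phrase mean when one saddle point can be quoted as several numbers? Which kind of energy is it, and from which starting point is it counted? Here the level is ωB97M-V/def2-TZVP//B3LYP-D3(BJ)/def2-SVP in the gas phase, energies are told in electronic energy and a barrier is measured from the separated molecules, save where something else is named. The number to begin from is a barrier of 8.1 kcal/mol in electronic energy above the separated molecules at ωB97M-V/def2-TZVP//B3LYP-D3(BJ)/def2-SVP in the gas phase.

What does each further kind of energy make of this saddle point? With zero-point energy the step has a barrier of 9.3 kcal/mol in electronic energy with zero-point energy above the separated molecules at ωB97M-V/def2-TZVP//B3LYP-D3(BJ)/def2-SVP in the gas phase. Enthalpy comes next, with a barrier of 8.6 kcal/mol in enthalpy above the separated molecules at ωB97M-V/def2-TZVP//B3LYP-D3(BJ)/def2-SVP in the gas phase. Going from electronic energy to enthalpy at B3LYP-D3(BJ)/def2-SVP in the gas phase moves the barrier, counted from the separated molecules, by 0.5 kcal/mol: the two values count as about the same.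

The next quantity is the one that ties a barrier to a rate: the difference between the saddle point and its starting point at a given temperature and pressure. Here the step has a barrier of 22.6 kcal/mol in free energy (harmonic, 1 atm) above the separated molecules at ωB97M-V/def2-TZVP//B3LYP-D3(BJ)/def2-SVP in the gas phase. Going from electronic energy to free energy (harmonic, 1 atm) at B3LYP-D3(BJ)/def2-SVP in the gas phase raises the barrier, counted from the separated molecules, by 14.5 kcal/mol. Two further choices belong to this kind of energy: the treatment of low modes and the standard state. The low-mode treatment brings a barrier of 22.7 kcal/mol in free energy (low modes after Grimme, 1 atm) above the separated molecules at ωB97M-V/def2-TZVP//B3LYP-D3(BJ)/def2-SVP in the gas phase. Changing the standard state gives a barrier of 20.7 kcal/mol in free energy (harmonic, 1 M) above the separated molecules at ωB97M-V/def2-TZVP//B3LYP-D3(BJ)/def2-SVP in the gas phase. Both choices at once give a barrier of 20.8 kcal/mol in free energy (low modes after Grimme, 1 M) above the separated molecules at ωB97M-V/def2-TZVP//B3LYP-D3(BJ)/def2-SVP in the gas phase.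

From where is the count made? The two partners also form a complex, and that minimum stands at the reactant end of the path. The same saddle point, counted from there, has a barrier of 12.2 kcal/mol in electronic energy above the complex of the two partners at ωB97M-V/def2-TZVP//B3LYP-D3(BJ)/def2-SVP in the gas phase. In free energy it has a barrier of 16.5 kcal/mol in free energy (harmonic, 1 atm) above the complex of the two partners at ωB97M-V/def2-TZVP//B3LYP-D3(BJ)/def2-SVP in the gas phase. Counted from the complex of the two partners the barrier in electronic energy at B3LYP-D3(BJ)/def2-SVP in the gas phase is 6.3 kcal/mol higher than counted from the separated molecules. Keep basis-set superposition in mind: with a double-zeta basis, partners that sit close use each other's basis functions, so the complex and the saddle point both come out a few kcal/mol too low relative to the separated molecules.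

Where does the step lead? The path ends in `CC1(C)N=N[C@@](C)(C#N)S1`, the closed ring. The calculation gives a -28.7 kcal/mol reaction energy in electronic energy between the minima at the two ends of the path at ωB97M-V/def2-TZVP//B3LYP-D3(BJ)/def2-SVP in the gas phase. The step has a -19.8 kcal/mol reaction energy in electronic energy between the minima at the two ends of the path at B3LYP-D3(BJ)/def2-SVP in the gas phase.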